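Which bonds have to be made, and which broken, in `C/[N:8]=[N+:4](\C)[N-:5]C(=O)C(F)(F)F.Cl[C:9]#[CH:7]>>C[N:8]1[N:4](C)[N:5](C(=O)C(F)(F)F)[CH:7]=[C:9]1Cl`?

As drawn, from left to right, this step is a 1,3-dipolar cycloaddition of an azimine to an alkyne.

N8-C9 and N5-C7 are the two new bonds on the product side. No pair of bonded atoms comes apart as drawn: N8-N4 drops to a single bond, and C9-C7, a triple bond on the left, stands as a double bond on the right.

What are the two molecules on the left? The first is an open chain of three nitrogens, N8, N4 and N5. N8 carries a methyl group, N4 carries a second methyl group and the formal positive charge, and N5 carries the formal negative charge and a trifluoroacetyl group. The second molecule is chloroethyne, with the chlorine on C9 and the hydrogen on C7.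

What stands on the right? One neutral molecule, a ring of five atoms: three nitrogens in a row and two carbons. Each ring nitrogen has three single bonds.

Which end joins which? The chlorine-bearing C9 bonds to the methyl-bearing N8, and the hydrogen-bearing C7 bonds to N5 with its trifluoroacetyl group.

Reaction energies are differences between the separate, relaxed molecules of the two sides; the energies are electronic, in the gas phase; both levels are run on one set of geometries, from B3LYP-D3(BJ)/def2-SVP.

This step's reaction energy is -63.6 kcal/mol at M06-2X/def2-TZVP and -66.9 kcal/mol at ωB97M-V/def2-TZVP: the reaction energy shifts by -3.3 kcal/mol.

Among the 413 steps counted for this class, the same change of level shifts the reaction energy by -2.8 kcal/mol in the median, by -3.7 kcal/mol to -1.8 kcal/mol in eight of ten; this step, one of those counted, lies inside that span.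

Given a further step of the class, its reaction energy at M06-2X/def2-TZVP less 2.8 kcal/mol stands for the one at ωB97M-V/def2-TZVP; 1.0 kcal/mol is the margin, that span's farthest reach from its median; the margin is on the shift between the two levels alone, not on how accurate either level is.

On this step: -63.6 kcal/mol less 2.8 kcal/mol gives -66.4 kcal/mol; at ωB97M-V/def2-TZVP the calculation gives -66.9 kcal/mol, a gap of 0.5 kcal/mol, inside the margin.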